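The question is which bonds have to be made and broken in `CC(=O)[C:1]#[N+:5][S-:8].CC[C:4]#[C:3]C(=O)OC>>CC[c:4]1[c:1](C(C)=O)[n:5][s:8][c:3]1C(=O)OC`, and what sits at the reacting atoms? The step drawn here, read from left to right, is a 1,3-dipolar cycloaddition of a nitrile sulfide to an alkyne. C1-C4 and S8-C3 are the two bonds to be made, and neither exists on the left-hand side. The carbon-nitrogen triple bond and the carbon-carbon triple bond of the left-hand side are gone on the right, and the two atoms of each pair stay joined as neighbours in the ring. On the left stands `CC(=O)[C:1]#[N+:5][S-:8]`, a nitrile sulfide: C1 carries an acetyl group and is triply bonded to N5, which bears the formal positive charge, and S8, singly bonded to N5, bears the formal negative charge. Beside it stands `CC[C:4]#[C:3]C(=O)OC`, an alkyne whose C4 carries an ethyl group and whose C3 carries a methyl ester group. On the right stands `CC[c:4]1[c:1](C(C)=O)[n:5][s:8][c:3]1C(=O)OC`, an isothiazole with a five-membered ring and no formal charges. Its ring runs through C4, C1, N5, S8 and C3. The new bond C1-C4 links the acetyl-bearing carbon to the ethyl-bearing carbon, and the new bond S8-C3 joins the sulfur to the ester-bearing carbon. Each reaction energy is taken between the separate, relaxed molecules of the two sides; one set of geometries, optimised at B3LYP-D3(BJ)/def2-SVP, serves both levels; all energies are electronic energies in the gas phase. This step's reaction energy is -88.7 kcal/mol at M06-2X/def2-TZVP and -95.1 kcal/mol at ωB97M-V/def2-TZVP, a shift of -6.4 kcal/mol. Within the class, over 396 counted steps, the shift has a median of -6.8 kcal/mol, eight of ten from -7.8 kcal/mol to -5.9 kcal/mol; this step, one of those counted, lies inside that span. As to a further step of the class, its reaction energy at M06-2X/def2-TZVP less 6.8 kcal/mol stands for the one at ωB97M-V/def2-TZVP, usually to within 1.0 kcal/mol, as far as that span reaches from the median; it is the shift's spread that the margin measures: how near either level comes to the true value is another matter. Worked on this step, -88.7 kcal/mol less 6.8 kcal/mol makes -95.5 kcal/mol, against -95.1 kcal/mol at ωB97M-V/def2-TZVP; 0.4 kcal/mol apart, inside the margin.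

How often such an estimate holds was counted on some computed cases of the class; for further cases it may hold less often.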